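`[CH:3]#[N+:7][O-:6].CC(=O)[C:9]1=[CH:1]C(=O)C=CC1=O`

We have two bonds to make in this step, C3-C9 and O6-C1: `[CH:3]#[N+:7][O-:6].CC(=O)[C:9]1=[CH:1]C(=O)C=CC1=O>>CC(=O)[C@@:9]12C(=O)C=CC(=O)[C@@H:1]1[O:6][N:7]=[CH:3]2`. Nothing is drawn as broken outright, so let us look at what changes along the way. C9-C1 drops to a single bond in the product. C3-N7 is drawn triple on the left and double on the right. C9 carries the acetyl group and C1 carries a hydrogen, and both sit in the six-membered ring with its two ring carbonyl groups. In the product, C9 has four carbon neighbours, and C3, N7, O6, C1 and C9 make up a new five-membered ring fused to that six-membered ring.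

As drawn, from left to right, this step is a 1,3-dipolar cycloaddition of a nitrile oxide to an alkene.

We take our geometries from B3LYP-D3(BJ)/def2-SVP: the saddle point and the minima on both sides were optimised there, and every other level is a single point on those geometries. At the saddle point the reacting atoms form a ring of five atoms, and the non-reacting exocyclic carbonyl group on C9 is s-cis, its oxygen on the same side of its bond to C9 as the double bond C9-C1.

So what do we ask of this structure? How high does the saddle point stand? What do the other levels give for the same saddle point? And how far apart do the numbers lie?

Unless something else is named, an energy here is an electronic energy at B3LYP-D3(BJ)/def2-SVP in the gas phase and a barrier is counted from the separated molecules. Our starting number on the board is a 6.4 kcal/mol barrier in electronic energy above the separated molecules at B3LYP-D3(BJ)/def2-SVP in the gas phase. The single point on the same structure brings a 9.6 kcal/mol barrier in electronic energy above the separated molecules at M06-2X/6-31G(d)//B3LYP-D3(BJ)/def2-SVP in the gas phase. The remaining entry is an 8.1 kcal/mol barrier in electronic energy above the separated molecules at PBE0-D3(BJ)/def2-TZVP//B3LYP-D3(BJ)/def2-SVP in the gas phase.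

Now we turn to the other end of the path, where the product stands against the two reactants. The calculation gives a -33.3 kcal/mol reaction energy in electronic energy between the separate, relaxed molecules of the two sides at B3LYP-D3(BJ)/def2-SVP in the gas phase. Beside it we write a -42.9 kcal/mol reaction energy in electronic energy between the separate, relaxed molecules of the two sides at M06-2X/6-31G(d)//B3LYP-D3(BJ)/def2-SVP in the gas phase. The last entry in this column is a -38.4 kcal/mol reaction energy in electronic energy between the separate, relaxed molecules of the two sides at PBE0-D3(BJ)/def2-TZVP//B3LYP-D3(BJ)/def2-SVP in the gas phase.

Back to the saddle point, then, and how far each barrier lies from the one at the geometry's own level. With B3LYP-D3(BJ)/def2-SVP as the reference, M06-2X/6-31G(d)//B3LYP-D3(BJ)/def2-SVP gives a barrier, counted from the separated molecules, that is 3.2 kcal/mol higher, in electronic energy in the gas phase. With B3LYP-D3(BJ)/def2-SVP as the reference, PBE0-D3(BJ)/def2-TZVP//B3LYP-D3(BJ)/def2-SVP gives a barrier, counted from the separated molecules, that is 1.7 kcal/mol higher, in electronic energy in the gas phase.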